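On seeing `C[N:7](N)[C:3](=[O:8])[CH:1](C)[C:4](=O)O`, the forecaster thought of a fragmentation through a ring of four atoms. The structures themselves say what has to happen. N7 is bonded to the carbonyl carbon C3 and carries a methyl group and an amino group. C1 carries a methyl group and joins C3 to the acid carbon C4. On the product side stand `C[CH:1]=[C:3]=[O:8]` and `C[N:7](N)[C:4](=O)O`. N7-C4 forms, C1-C4 breaks and N7-C3 breaks. The drawn single bond C1-C3 rises to a double bond.

How high would the climb be? The forecaster reasoned that a ring of this size is costly to reach, that the nitrogen lone pair has to give up its tie to the amide carbonyl, and that a carbon-carbon single bond has to be cut. It reasoned that the neighbouring amino group should make the nitrogen a better nucleophile. The acid carbon was thought to be a fair electrophile, which should take something off the barrier. The methyl group on C1 was expected to help the developing cumulated system. What lengths would the saddle point have? The forecaster assumed that attack of nitrogen on the acid carbon would drive the motion, so the new bond should be largely made there. The carbon-carbon bond was expected to be stretched beyond a normal single bond but still to count as a bond. With these two changes set side by side, the forecaster pictured a transition state placed centrally between the two ends.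

What has to be known before any of this can be weighed? The geometry comes to mind before the energy. The ring at the saddle point consists of N7, C3, C1 and C4, with O8 outside it. In the optimised structure one finds N7-C4 measuring 1.57 Å at the transition state, against N7-C4 measuring 1.36 Å at the product end of the path. On this distance, the blind forecast of 1.75 Å for N7-C4 at the transition state is 0.18 Å longer than the calculated value. The next thing to ask is how long the carbon-carbon bond has become. The path starts with C1-C4 measuring 1.52 Å at the reactant end of the path and reaches C1-C4 measuring 2.15 Å at the transition state. The forecast of 2.05 Å for C1-C4 is 0.10 Å shorter than the calculated value and counts as a hit. The third bond has its own pair of lengths: N7-C3 measuring 1.37 Å at the reactant end of the path and N7-C3 measuring 1.64 Å at the transition state.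

Is this stationary point a proper saddle, and which motion carries it over? It has a single imaginary frequency of 365i cm-1, and C1-C4 makes up 80% of the stretching of the three forming and breaking bonds in the imaginary mode.

Now the energy, which needs a convention: energies are given in electronic energy at M06-2X/def2-TZVP//B3LYP-D3(BJ)/def2-SVP in the gas phase, unless something else is named, and a barrier is counted from the minimum at the reactant end of the path. The calculation gives a barrier of 63.6 kcal/mol in electronic energy above the minimum at the reactant end of the path at M06-2X/def2-TZVP//B3LYP-D3(BJ)/def2-SVP in the gas phase. For this height, the blind forecast of 45.0 kcal/mol for the barrier in electronic energy above the minimum at the reactant end of the path at M06-2X/def2-TZVP//B3LYP-D3(BJ)/def2-SVP in the gas phase lies 18.6 kcal/mol under the calculated value. The two ends of the path are separated by a 22.9 kcal/mol reaction energy in electronic energy between the minima at the two ends of the path at M06-2X/def2-TZVP//B3LYP-D3(BJ)/def2-SVP in the gas phase.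

Lengths alone leave open how much of each bond is there, and that calls for a definition: by bond order is meant the Wiberg bond order in the IAO basis, by charge the IAO charge, at B3LYP-D3(BJ)/def2-SVP. By this count, N7-C4 has covered 64% of the way to its product bond order at the transition state, and C1-C4 has covered 64% of the way to its product bond order. For the amide bond, N7-C3 has covered 45% of the way to its product bond order. Over all of them, the three forming and breaking bonds have made 58% of their change in bond order on average. Where along the path does that put the saddle point? The blind forecast that the transition state would be central holds: the transition state is central.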